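Take the ketone `[O:3]=[C:7](c1cc(F)cc(F)c1)C(F)F` and look at C7: it carries the carbonyl oxygen O3, a difluoromethyl group and a 3,5-difluorophenyl ring. In `O=C(C(F)F)C1CCCC1` the oxygen and the difluoromethyl group are the same, and a cyclopentyl ring stands where the aryl ring stood. The partner in both cases is the alcohol `[OH:8][CH2:6]C(F)F`, where C6 holds H6 and a difluoromethyl group, and O8 holds H8.

What has to change? You can read it off `FC(F)[CH2:6][OH:8].Fc1cc(F)cc([C:7](C(F)F)=[O:3])c1>>FC(F)[CH:6]=[O:8].Fc1cc(F)cc([C@H:7](C(F)F)[OH:3])c1`: H6-C7 forms and H8-O3 forms, while H6-C6 breaks and O8-H8 breaks. The varied group sits directly on C7, an atom that gains a bond.

What would you expect from the drawings alone? The forecaster reasoned that the barrier would depend on how readily C7 takes up electron density. The forecaster expected the cyclopentyl ring to push density toward the carbonyl and leave C7 less electrophilic. The forecaster expected the two meta fluorines to withdraw density from C7 and to spread the developing charge over the aryl ring. The forecaster concluded that the 3,5-difluorophenyl member would have the lower barrier, and it guessed how wide the gap would be.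

For the energies, the level is ωB97M-V/def2-TZVP//B3LYP-D3(BJ)/def2-SVP in the gas phase, the energies are given in electronic energy and a barrier is counted from the separated molecules, unless something else is named. On the ranking of the two members, the blind forecast that the 3,5-difluorophenyl member would have the lower barrier does not hold: the barrier in electronic energy above the separated molecules at ωB97M-V/def2-TZVP//B3LYP-D3(BJ)/def2-SVP in the gas phase for the 3,5-difluorophenyl member, 33.2 kcal/mol, is higher than that for the cyclopentyl member, 30.9 kcal/mol. The blind forecast of 2.5 kcal/mol for the gap by which the 3,5-difluorophenyl member would lie below the other, both barriers taken in electronic energy above the separated molecules at ωB97M-V/def2-TZVP//B3LYP-D3(BJ)/def2-SVP in the gas phase, came out 4.8 kcal/mol too large. From one member to the other, the barrier in electronic energy above the separated molecules at ωB97M-V/def2-TZVP//B3LYP-D3(BJ)/def2-SVP in the gas phase of the cyclopentyl member lies 2.3 kcal/mol below that of the 3,5-difluorophenyl member.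

Now you turn to the two transition states. The bond orders are of Wiberg's kind, in the IAO basis and the charges are IAO charges, at B3LYP-D3(BJ)/def2-SVP. One optimised saddle point has H6-C7 at 1.36 Å and H8-O3 at 1.14 Å and H6-C6 at 1.33 Å and O8-H8 at 1.25 Å at the transition state of the 3,5-difluorophenyl member. The other has H6-C7 at 1.35 Å and H8-O3 at 1.17 Å and H6-C6 at 1.33 Å and O8-H8 at 1.22 Å at the transition state of the cyclopentyl member. Set the two side by side, starting from the bond that arrives at C7, and you find that the two members are about the same in the H6-C7 distance, the H8-O3 distance, the H6-C6 distance, the charge on H6, the charge on C6, the charge on O8, the charge on H8, the charge on C7 and the charge on O3, all at the transition state.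

What about O8-H8? The calculation has an O8-H8 distance of 1.25 Å at the transition state of the 3,5-difluorophenyl member, and beside it stands an O8-H8 distance of 1.22 Å at the transition state of the cyclopentyl member.

How evenly do the bonds change within each member? At the transition state of the 3,5-difluorophenyl member, H6-C6 and H6-C7 are about equally far along, and at the transition state of the 3,5-difluorophenyl member, H8-O3 and O8-H8 are about equally far along. At the transition state of the cyclopentyl member, H6-C6 and H6-C7 are about equally far along, and H8-O3 and O8-H8 are about equally far along at the transition state of the cyclopentyl member. Along the path, the transition state is central in both members.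

Where does the step end? You can see that the reaction energy in electronic energy between the separate, relaxed molecules of the two sides at ωB97M-V/def2-TZVP//B3LYP-D3(BJ)/def2-SVP in the gas phase for the 3,5-difluorophenyl member, 5.2 kcal/mol, and that for the cyclopentyl member, 5.0 kcal/mol, are about the same.

And at the geometry's own level, the barrier in electronic energy above the separated molecules at B3LYP-D3(BJ)/def2-SVP in the gas phase for the cyclopentyl member, 20.9 kcal/mol, is lower than that for the 3,5-difluorophenyl member, 22.7 kcal/mol.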